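Which groups sit on the reacting atoms as drawn? In `CN(C)[C:9](=[CH2:2])[O:1][CH2:7]/[CH:6]=[CH:8]/C1CC1>>CN(C)[C:9]([CH2:2][C@H:8](C1CC1)[CH:6]=[CH2:7])=[O:1]`, C9 carries a dimethylamino group and C8 carries a cyclopropyl group.

The step drawn here, read from left to right, is a Claisen-type [3,3]-sigmatropic rearrangement of an allyl vinyl or allyl aryl ether, sulfide or amine.

What is the reactant? In `[CH2:2]=[C:9]([O:1][CH2:7]/[CH:6]=[CH:8]/C1CC1)N(C)C`, the ether oxygen O1 joins C9 to the methylene carbon C7. C9 is double-bonded to the methylene end C2. C7 is bonded to C6, and C6 is double-bonded to C8, with this double bond drawn trans. C6 and C8 each carry one hydrogen.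

What is the product? `[CH2:7]=[CH:6][C@H:8]([CH2:2][C:9](=[O:1])N(C)C)C1CC1` is a dimethylamide, with O1 as its carbonyl oxygen on C9. A methylene, C2, links C9 to C8. C8 is now a stereocentre, bearing one hydrogen, the cyclopropyl group, C2 and a vinyl group made up of C6 and its methylene end C7.

Which bonds change? C2-C8 forms and O1-C7 breaks. C9-O1 rises to a double bond, as does C7-C6. C2-C9 drops to a single bond, and C6-C8 drops to a single bond.

The geometries are those optimised in the gas phase, and a solvent model enters by single-point energies on them; a barrier is counted from the reactant at its lowest located minimum; all barriers rest on electronic energies from B3LYP-D3(BJ)/def2-SVP.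

For this step a barrier of 19.7 kcal/mol in the gas phase stands beside one of 18.8 kcal/mol in a conductor-like polarizable continuum model of acetonitrile: the change of medium shifts the barrier by -0.9 kcal/mol.

Taking the 2,229 counted steps of the class together, eight of ten shifts lie from -2.1 kcal/mol to -0.2 kcal/mol, around a median of -1.2 kcal/mol; this step belongs to those counted and lies within that span.

With a further step of the class in view, its barrier in the gas phase less 1.2 kcal/mol stands for the one in the conductor-like model of acetonitrile, in most cases within 1.0 kcal/mol (so far does the span reach from its median); no error of a continuum model is in that margin, only the spread of the shift; at 1.0 kcal/mol the margin is over half of the median's 1.2 kcal/mol: the rule says which way the barrier shifts rather than how far.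

For the step at hand, 19.7 kcal/mol less 1.2 kcal/mol gives 18.5 kcal/mol; in the conductor-like model of acetonitrile the calculation finds 18.8 kcal/mol; the two lie 0.3 kcal/mol apart, inside the margin; the barrier in the gas phase, left as it is, lies 0.9 kcal/mol from the value computed in the conductor-like model of acetonitrile.

How often such an estimate holds was counted on some computed cases of the class; for further cases it may hold less often.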